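`CCCc1cc(C)[c:7]([N:1]=[N+:2]=[N-:3])[n:5]c1`

The azide group stands on C7 through N1, and C7 is bonded to the ring nitrogen N5. The ring also carries a methyl group on the carbon next to C7 and a propyl group meta to that methyl group. The reaction as drawn is `CCCc1cc(C)[c:7]([N:1]=[N+:2]=[N-:3])[n:5]c1>>CCCc1cc(C)[c:7]2[n:5](c1)[n:3][n:2][n:1]2`. The new bond, N5-N3, joins the terminal azide nitrogen to the ring nitrogen. The product carries a five-membered ring fused to the six-membered one. As drawn, from left to right, this step is an azide-tetrazole ring closure.

How high is the climb to the saddle point of this step? How much of that height depends on the kind of energy quoted, and on the point from which the count starts?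

One convention serves as the base of what comes: the level is ωB97M-V/def2-TZVP//B3LYP-D3(BJ)/def2-SVP in the gas phase, the energies are given in electronic energy and a barrier is counted from the reactant at its lowest located minimum, unless something else is named. The climb comes out as a barrier of 19.2 kcal/mol in electronic energy above the reactant at its lowest located minimum at ωB97M-V/def2-TZVP//B3LYP-D3(BJ)/def2-SVP in the gas phase. The zero-point term is the first thing to include, and the count then stands at a barrier of 18.7 kcal/mol in electronic energy with zero-point energy above the reactant at its lowest located minimum at ωB97M-V/def2-TZVP//B3LYP-D3(BJ)/def2-SVP in the gas phase. Enthalpy comes next, with a barrier of 18.1 kcal/mol in enthalpy above the reactant at its lowest located minimum at ωB97M-V/def2-TZVP//B3LYP-D3(BJ)/def2-SVP in the gas phase. Going from electronic energy to enthalpy at B3LYP-D3(BJ)/def2-SVP in the gas phase lowers the barrier, counted from the reactant at its lowest located minimum, by 1.1 kcal/mol.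

The free energy of activation is the difference in Gibbs free energy between the saddle point and the starting minimum, the quantity that enters a rate expression. The harmonic treatment of all modes yields a barrier of 19.6 kcal/mol in free energy (harmonic, 1 atm) above the reactant at its lowest located minimum at ωB97M-V/def2-TZVP//B3LYP-D3(BJ)/def2-SVP in the gas phase. Treating the low modes apart yields a barrier of 19.4 kcal/mol in free energy (low modes after Grimme, 1 atm) above the reactant at its lowest located minimum at ωB97M-V/def2-TZVP//B3LYP-D3(BJ)/def2-SVP in the gas phase. A change of standard state brings a barrier of 19.6 kcal/mol in free energy (harmonic, 1 M) above the reactant at its lowest located minimum at ωB97M-V/def2-TZVP//B3LYP-D3(BJ)/def2-SVP in the gas phase. For the low modes treated apart, the same change brings a barrier of 19.4 kcal/mol in free energy (low modes after Grimme, 1 M) above the reactant at its lowest located minimum at ωB97M-V/def2-TZVP//B3LYP-D3(BJ)/def2-SVP in the gas phase.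

From where is the barrier counted? The reactant is one molecule, and the path ends on that side at a minimum of its own. The calculation has a barrier of 19.2 kcal/mol in electronic energy above the minimum at the reactant end of the path at ωB97M-V/def2-TZVP//B3LYP-D3(BJ)/def2-SVP in the gas phase.

The step comes with a reaction energy that comes to -6.6 kcal/mol in electronic energy between the minima at the two ends of the path at ωB97M-V/def2-TZVP//B3LYP-D3(BJ)/def2-SVP in the gas phase. The calculation also holds a reaction energy that comes to -0.4 kcal/mol in electronic energy between the minima at the two ends of the path at B3LYP-D3(BJ)/def2-SVP in the gas phase.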